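Let us put `CCC=C(C)C` on the board, and beside it the labelled drawing `C[C:1](=[CH:6][CH2:9]C)[CH3:5]`. C1 carries two methyl groups; one of them is C5, and H5 is one of its hydrogens. C1 is doubly bonded to C6. On the other side of C6 stands C9, a methylene carbon that bears a methyl group and H9. We have an allylic hydrogen at each end of the five-atom stretch H5, C5, C1, C6, C9, with H9 beyond it.

The products are `[CH2:5]=[C:1](C)/[CH:6]=[CH:9]\C` and `[H][H]`. Reading across: C5-H5 breaks, C9-H9 breaks, and H9-H5 forms as the new bond of the hydrogen molecule. In the carbon chain, C5-C1 rises to a double bond, C1-C6 drops to a single bond, and C9-C6 rises to a double bond. At the saddle point the reacting atoms form a ring of six atoms.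

Now the questions. How high is the barrier for pushing two hydrogens out of a hydrocarbon in this way? What does the reaction itself cost? And how does the number for the barrier differ when other levels are applied as single points to the same optimised structures?

We need a convention: what follows is electronic energy at B3LYP-D3(BJ)/def2-SVP in the gas phase wherever nothing else is named, with each barrier counted from the minimum at the reactant end of the path.

For the saddle point and its minima the calculation gives a barrier in electronic energy above the minimum at the reactant end of the path at B3LYP-D3(BJ)/def2-SVP in the gas phase that comes to 66.4 kcal/mol. Between reactant and the two products we find a reaction energy in electronic energy between the minima at the two ends of the path at B3LYP-D3(BJ)/def2-SVP in the gas phase that comes to 36.0 kcal/mol.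

We begin with the level whose name is that of the geometry's own, written minus its added term. Here we get a barrier in electronic energy above the minimum at the reactant end of the path at B3LYP/def2-SVP//B3LYP-D3(BJ)/def2-SVP in the gas phase that comes to 69.4 kcal/mol. As a shift, going from B3LYP-D3(BJ)/def2-SVP to B3LYP/def2-SVP//B3LYP-D3(BJ)/def2-SVP, in electronic energy in the gas phase, raises the barrier, counted from the minimum at the reactant end of the path, by 3.0 kcal/mol. The reaction energy at this level is a reaction energy in electronic energy between the minima at the two ends of the path at B3LYP/def2-SVP//B3LYP-D3(BJ)/def2-SVP in the gas phase that comes to 36.5 kcal/mol.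

Then the third level. The computed result is a barrier in electronic energy above the minimum at the reactant end of the path at ωB97M-V/def2-TZVP//B3LYP-D3(BJ)/def2-SVP in the gas phase that comes to 72.6 kcal/mol. For the whole step there is a reaction energy in electronic energy between the minima at the two ends of the path at ωB97M-V/def2-TZVP//B3LYP-D3(BJ)/def2-SVP in the gas phase that comes to 36.1 kcal/mol. Against the geometry's own level, going from B3LYP-D3(BJ)/def2-SVP to ωB97M-V/def2-TZVP//B3LYP-D3(BJ)/def2-SVP, in electronic energy in the gas phase, raises the barrier, counted from the minimum at the reactant end of the path, by 6.3 kcal/mol.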